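`CCC[C:3]#[N+:6][N-:1][C:8](C)=[CH2:2]`

Question: for the step drawn below, what stands on each side, which bonds are new, which are gone, and what sits at the reacting atoms? A propyl group sits on C3, a methyl group on C8, and C2 is a methylene end: `CCC[C:3]#[N+:6][N-:1][C:8](C)=[CH2:2]>>CCC[C:3]1=[N:6][N:1]=[C:8](C)[CH2:2]1`. As drawn, from left to right, this step is a 1,5-electrocyclisation of an N-vinyl nitrile imine. On the left stands one open chain: C3 is triply bonded to N6, N6 is bonded to N1, N1 is bonded to C8, and C8 is doubly bonded to C2, with a formal positive charge on N6 and a formal negative charge on N1. On the right stands one neutral molecule, a five-membered ring with two adjacent nitrogen atoms. C3-C2 forms and closes the ring, and no bond breaks. C8-C2 drops to a single bond, N1-C8 rises to a double bond, and C3-N6 goes from triple to double. The comparison is of electronic energies in the gas phase; only the level of the energy changes: the geometries are those of B3LYP-D3(BJ)/def2-SVP; a reaction energy is the difference between the reactant and the product, each at its lowest located minimum. This step's reaction energy is -44.1 kcal/mol at M06-2X/def2-TZVP and -49.5 kcal/mol at ωB97M-V/def2-TZVP: the reaction energy shifts by -5.4 kcal/mol. In this class, with 133 steps counted, shifts run from -6.5 kcal/mol to -5.1 kcal/mol in eight cases of ten, with a median of -5.8 kcal/mol; this step is among those counted and lies inside that span. For a further step of this class, the reaction energy at ωB97M-V/def2-TZVP is estimated as the one at M06-2X/def2-TZVP less 5.8 kcal/mol; the margin is 0.7 kcal/mol, as far as that span reaches from the median; the margin tells how well the one level can stand in for the other in this class, not how accurate either is. This step by the rule: -44.1 kcal/mol less 5.8 kcal/mol comes to -49.9 kcal/mol, against -49.5 kcal/mol at ωB97M-V/def2-TZVP, a gap of 0.4 kcal/mol, inside the margin.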